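The bonds that form and break here belong to a hand-over between an iron complex and a ketone, and this is the whole step: `C=C(C)[C@H](CC[C:2](C)=[O:5])CC1=C(C)CCC1=O.[FeH2:7]<-1<-2(<-[P:6](CC[NH:4]2CC[P]1(C)C)(C)C)<-[C-]#[O+]>>C=C(C)[C@H](CC[C@H:2](C)[O-:5])CC1=C(C)CCC1=O.[FeH+:7]<-1<-2(<-[P](CC[NH:4]1CC[P:6]2(C)C)(C)C)<-[C-]#[O+]`. In the drawing C2-H7a forms, and Fe7-H7a breaks. As drawn, the step is a hydride transfer from iron to a carbonyl carbon, which gives an ion pair.

Let me read the metal first, as with any catalyst. The ligands of Fe7 at the start include carbon monoxide and an amine pincer with two dimethylphosphino arms. Besides those ligands, Fe7 carries H7b and H7a, and the pincer nitrogen N4 carries H4. Both arms reach Fe7 through phosphorus, P6 being the labelled one, and each arm joins N4 through a chain of methylene groups. The origin of both geometries and energies is OrbMol v2 (a neural network potential).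

Now the organic partner. Its methyl ketone is the C2-O5 unit, at one end of a carbon chain. Further along, that chain carries an isopropenyl group on a stereocentre, and a methylene link then leads to a cyclopentenone ring with a methyl group on its alkene. The ring ketone and both alkenes come through the drawn change untouched. The atoms to watch are H7a, C2, O5 and H4.

The drawing leaves some questions open. Do the partners sit together before the step? Does H4 travel to O5 along with H7a? Does H7a part from Fe7 entirely? And what does the step cost?

At the start the two drawn molecules lie together as one complex. Bond lengths at the start and the end are left out, as too few were checked.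

Now the saddle point, where H7a is shared by Fe7 and C2. C2-H7a is 1.61 Å in the transition structure, and Fe7-H7a reads 1.63 Å at the saddle point. At the transition state O5···H4 measures 1.85 Å, and N4-H4 stands at 1.03 Å at the saddle. O5-C2 is 1.25 Å at the saddle point. On the metal side, Fe7-H7b is 1.55 Å in the transition structure, and at the saddle point Fe7-N4 comes to 2.06 Å. Fe7-P6 is 2.20 Å at the saddle point.

After the step, C2 is a new stereocentre holding the former H7a, O5, a methyl group and the chain, with the negative charge on O5 and the positive charge on Fe7. At the end H4 is still on N4 and holds O5, and the two ions lie together as a pair. Though it is not drawn, at the end H7a is still held by Fe7 as well.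

OrbMol v2 aims to copy ωB97M-V/def2-TZVPD, and a small network taught at this level on like steps corrected its electronic energies. The complex was taken as a singlet throughout. Energies are gas-phase electronic energy, measured from the starting form. The step costs a 10.2 kcal/mol barrier. The barrier starts from a single arrangement and conformer of the partners, and a lower one may exist. Counted from the start, the final form is 6.9 kcal/mol higher. The ledger also carries 3.3 kcal/mol for the reverse step. The electronic energies contain no zero-point energy, while a hydrogen moves in this step.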